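Which bonds change in the step `C[CH:7](C(N)N)[CH:3](N)[OH:6]>>N[CH:3]=[O:6].C[CH2:7]C(N)N`, and what barrier does the calculation give for it?

In the reactant, C3 carries a hydroxyl group, an amino group, one hydrogen and C7, so a single carbon bears both oxygen and nitrogen. Its neighbour C7 carries a methyl group, one hydrogen and a carbon that itself holds two amino groups and a hydrogen. The molecule is an open chain of three carbons with a methyl branch on the middle one, C7. It has three amino groups and one hydroxyl group in all, it holds no ring, and no atom bears a formal charge. The steps of its class are taken from two public data sets and computed anew: those in which the same pattern of bonds between the same elements forms, breaks and changes in order.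

Four atoms take part: C3, C7, O6 and the hydroxyl hydrogen H6. The O6-H6 bond breaks and the C7-H6 bond forms, so this hydrogen changes partner from oxygen to carbon. The C3-C7 bond breaks as well, and the one molecule becomes two. The C3-O6 bond rises to a double bond. Two bonds break, one forms, and one changes its order. No bond to nitrogen changes as drawn, and the methyl group stays on C7. At the transition state, C3, O6, H6 and C7 form a ring of four atoms.

One product is formamide, in which C3 bears its amino group, its hydrogen and a double bond to O6. The other is a diamine, in which C7 bears the former H6 in the place of C3 and is now a methylene carbon.

Gas phase, electronic energies, barriers from the minimum at the reactant end of the path; the geometries come from B3LYP-D3(BJ)/def2-SVP. 81.0 kcal/mol at M06-2X/def2-TZVP, 80.6 kcal/mol at ωB97M-V/def2-TZVP: this step's barrier moves by -0.4 kcal/mol between the two. That move has a median of -0.3 kcal/mol in its class (194 steps computed alike) and runs from -1.2 kcal/mol to 0.0 kcal/mol in eight of ten: this step lies inside that span. A small median move, -0.3 kcal/mol: what counts on a next step of this class computed alike is the allowance, 0.9 kcal/mol around the barrier at M06-2X/def2-TZVP with the median added: it held in eight of ten or more of these steps. For this step the sum is 80.7 kcal/mol and the barrier at ωB97M-V/def2-TZVP 80.6 kcal/mol: 0.1 kcal/mol apart, within the allowance; without the median added the miss is 0.4 kcal/mol; this step is itself among the 194 steps counted.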